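I begin with what the forecaster could see: the structures, the bonds that change, the level, the medium and the question asked. It could see no number of the calculation. I take the same view and start from the drawing.

Here is the step: `COC(=O)[CH-:4][N+:1](=O)[O-].CO/[CH:2]=[CH:6]/[N+:8](=O)[O-]>>COC(=O)[C@@H:4]([N+:1](=O)[O-])[C@@H:2](OC)[CH:6]=[N+:8]([O-])[O-]`.

The step drawn here, read from left to right, is a conjugate addition to a nitroalkene.

Partner A is `COC(=O)[CH-:4][N+:1](=O)[O-]`, which bears N1 and C4, and partner B is `CO/[CH:2]=[CH:6]/[N+:8](=O)[O-]`, which bears C2, C6 and N8.

I read the drawing atom by atom. C4 carries one hydrogen, the ester group, the nitro group on N1 and the formal negative charge. C2 carries the methoxy group. C2 and C6 share the double bond. C6 carries the nitro group on N8. One bond is drawn as forming, and that is C4-C2. No bond is drawn as breaking. C2-C6 drops to a single bond. C6-N8 rises to a double bond, and the double bond from N8 to oxygen drops to a single bond. On the right, the formal negative charge stands on the nitro group at N8. That is all the drawing tells me.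

Now the forecaster's reasoning. The forecaster reasoned that C4 would be a soft and rather unreactive nucleophile. It reasoned that the methoxy group would make C2 less electrophilic. It expected both factors to push the barrier up. The forecaster argued that a polar medium would raise the barrier further. It thought that joining two molecules would also cost entropy in the free energy. The forecaster concluded that these factors would give a moderately high barrier.

Then the geometry. The forecaster pictured a transition state with the new bond still long. It expected the weak nucleophile and the less electrophilic C2 to shift that point somewhat later. It judged that the step would be roughly thermoneutral. The forecaster concluded that the transition state would be central.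

I have the forecast in hand, so I turn to the calculation, one question at a time.

What kind of path is this? The path has a single stage.

I go to the saddle point. The optimised structure has a single imaginary frequency of 475i cm-1. The new bond comes next, with a C4-C2 distance of 2.01 Å at the transition state.

The forecast of 2.15 Å for C4-C2 came out 0.14 Å too long, which counts as a hit.

Then comes a C4-C2 distance of 1.58 Å at the product end of the path.

How far have the bonds come? I need the convention for that. The bond orders are of Wiberg's kind, in the IAO basis and the charges are IAO charges, at B3LYP-D3(BJ)/ma-def2-SVP (with p functions on hydrogen).

The saddle point has C4-C2 with a bond order of 0.48 at the transition state. C4-C2 stands at 53% of its change in bond order. The neighbouring bonds stand as C2-C6 with a bond order of 1.24, C6-N8 with a bond order of 1.27 and C4-N1 with a bond order of 1.07.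

As to the place of the saddle point along the path, the blind forecast that the transition state would be central holds: the transition state is central.

I stay with the two atoms of the new bond and take their charges. The reactant end has C4 with a charge of -0.28 e at the reactant end of the path and C2 with a charge of 0.15 e. The saddle point has C4 with a charge of -0.20 e at the transition state and C2 with a charge of 0.14 e.

That settles the structures, and I move on to energies. A word on them: unless something else is named, an energy here is a free energy (low modes after Grimme, 1 atm) at ωB97M-V/def2-TZVP on geometries from B3LYP-D3(BJ)/ma-def2-SVP (with p functions on hydrogen) in a conductor-like polarizable continuum model of dimethyl sulfoxide, and a barrier is counted from the separated molecules; the geometries were optimised in that medium too.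

I start with the two ends of the step. The step has a 6.5 kcal/mol reaction energy in free energy (low modes after Grimme, 1 atm) between the separate, relaxed molecules of the two sides at ωB97M-V/def2-TZVP//B3LYP-D3(BJ)/ma-def2-SVP (with p functions on hydrogen) in a conductor-like polarizable continuum model of dimethyl sulfoxide.

What does distortion cost each partner? The electronic distortion energy of partner A at B3LYP-D3(BJ)/ma-def2-SVP (with p functions on hydrogen) in a conductor-like polarizable continuum model of dimethyl sulfoxide, 6.9 kcal/mol, is smaller than that of partner B, 16.0 kcal/mol.

Now I put the partners together at the saddle point. The 6.9 kcal/mol of electronic energy to distort partner A, the 16.0 kcal/mol of electronic energy to distort partner B and the electronic interaction energy of -17.1 kcal/mol between them add up to the barrier of 5.8 kcal/mol in electronic energy above the separated molecules at B3LYP-D3(BJ)/ma-def2-SVP (with p functions on hydrogen) in a conductor-like polarizable continuum model of dimethyl sulfoxide.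

How does the continuum act on that electronic barrier? Going from the gas phase to a conductor-like polarizable continuum model of dimethyl sulfoxide at B3LYP-D3(BJ)/ma-def2-SVP (with p functions on hydrogen), both on the geometries optimised in a conductor-like polarizable continuum model of dimethyl sulfoxide, in electronic energy, raises the barrier, counted from the separated molecules, by 12.7 kcal/mol.

I check a second medium: going from the gas phase to a conductor-like polarizable continuum model of dichloromethane at B3LYP-D3(BJ)/ma-def2-SVP (with p functions on hydrogen), both on the geometries optimised in a conductor-like polarizable continuum model of dimethyl sulfoxide, in electronic energy, raises the barrier, counted from the separated molecules, by 11.5 kcal/mol.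

And a third: going from the gas phase to a conductor-like polarizable continuum model of water at B3LYP-D3(BJ)/ma-def2-SVP (with p functions on hydrogen), both on the geometries optimised in a conductor-like polarizable continuum model of dimethyl sulfoxide, in electronic energy, raises the barrier, counted from the separated molecules, by 12.8 kcal/mol.

One question remains, and it is the one I have been heading for: how high is the free-energy barrier?

Keeping the structures of the saddle point and of the minima on both sides as B3LYP-D3(BJ)/ma-def2-SVP (with p functions on hydrogen) gave them, the barrier in free energy (low modes after Grimme, 1 atm) above the separated molecules in a conductor-like polarizable continuum model of dimethyl sulfoxide is 20.5 kcal/mol at B3LYP-D3(BJ)/ma-def2-SVP (with p functions on hydrogen), 21.5 kcal/mol at M06-2X/def2-TZVP, 20.9 kcal/mol at PBE0-D3(BJ)/def2-TZVP, 24.1 kcal/mol at ωB97X-D/def2-TZVP and 21.7 kcal/mol at ωB97M-V/def2-TZVP.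

The blind forecast of 19.0 kcal/mol for the barrier in free energy (low modes after Grimme, 1 atm) above the separated molecules at ωB97M-V/def2-TZVP//B3LYP-D3(BJ)/ma-def2-SVP (with p functions on hydrogen) in a conductor-like polarizable continuum model of dimethyl sulfoxide came out 2.7 kcal/mol too low.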